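Notes to self on a four-centre shift. What the forecaster could see: the two structures, the list of bonds that change, the level and the medium. What it could not see: any number from the calculation.

The step as drawn is `[H]/N=[CH:6]\[O:4][CH:5]=[C:8]=C>>[H]/N=[CH:6]\[C:8](=C)[CH:5]=[O:4]`. In the reactant `[H]/N=[CH:6]\[O:4][CH:5]=[C:8]=C`, C6 is the imine carbon and is bonded to O4, O4 is bonded to C5, and C5 is doubly bonded to C8, the middle carbon of the allene. In the product `[H]/N=[CH:6]\[C:8](=C)[CH:5]=[O:4]`, C6 is bonded to C8, C5 carries the aldehyde oxygen O4, and the end methylene group remains doubly bonded to C8. Between the two pictures C6-O4 breaks and C8-C6 forms. C8-C5 drops to a single bond, and C5-O4 rises to a double bond. The reacting atoms C6, O4, C5 and C8 make a ring of four atoms at the transition state.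

Now the forecast. The forecaster reasoned that a shift through a four-membered arrangement should be costly, since the trigonal imine carbon could bridge between oxygen and carbon only with distortion and poor overlap. It reasoned that the allene should help, because its middle carbon was thought to be a reactive site that accepts attack readily. The forecaster argued that the driving force should be large, since a weak single bond to oxygen and an allene would be traded for a conjugated carbonyl group. It thought that this should pull the transition state somewhat toward the reactant side, but that the four-centre geometry would keep the barrier up. For the geometry, the forecaster pictured the breaking bond as stretched appreciably beyond a normal length, and it pictured the forming bond as still long. Both partial bonds were expected to be roughly equally developed, and the forecaster concluded that the transition state would be central.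

Now the calculation, geometry before energies. The saddle point shows 1.76 Å for C6-O4 and 2.02 Å for C8-C6 at the transition state. A word on definitions: bond orders are Wiberg bond orders in the IAO basis and charges are IAO charges, at B3LYP-D3(BJ)/def2-SVP on the data set's geometries. For the two bonds of the shift the calculation gives C6-O4 with a bond order of 0.51 at the transition state and C8-C6 with a bond order of 0.41. The two bonds of the backbone come out as C8-C5 with a bond order of 1.43 and C5-O4 with a bond order of 1.39. On how far each has come: C6-O4 stands at 51% of its change in bond order, and C8-C6 stands at 39% of its change in bond order. As an average, the two forming and breaking bonds have made 45% of their change in bond order on average. The charges the calculation gives are 0.17 e on C6, -0.17 e on C8 and -0.36 e on O4.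

The question left is how high the saddle point stands. Convention for the energies: barriers are counted from the reactant as the data set optimised it on its own; unless something else is named they are given in electronic energy, in the gas phase, at B3LYP-D3/TZVP. The saddle point and the energies, at B3LYP-D3/TZVP, come from the RGD1 data set, which assigned the saddle point to this reaction with a trained classifier and reports no path followed from it at a DFT level; ours, on the data set's geometries, are the bond orders and charges, at B3LYP-D3(BJ)/def2-SVP. The data set lists this step in the opposite direction: the side told here as the reactant is the one that it lists as the product, and the barrier told here is counted from the data set's own energies of the saddle point and of that side. For the forward step the calculation gives a barrier of 45.1 kcal/mol in electronic energy at B3LYP-D3/TZVP in the gas phase (above the reactant as the data set optimised it on its own). Across the whole step it gives a -27.1 kcal/mol reaction energy in electronic energy at B3LYP-D3/TZVP in the gas phase (between the molecules of the two sides, each as the data set optimised it on its own). For the way back it gives a reverse barrier of 72.2 kcal/mol in electronic energy at B3LYP-D3/TZVP in the gas phase (above the product as the data set optimised it on its own).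

Verdicts, item by item. On the breaking bond: the blind forecast of 1.90 Å for C6-O4 at the transition state came out 0.14 Å too long, which counts as a hit. On the forming bond: the forecast of 2.10 Å for C8-C6 came out 0.08 Å too long, which counts as a hit. On the look of the saddle point: the blind forecast that the transition state would be central holds: the transition state is central. On the barrier: the blind forecast of 37.0 kcal/mol for the barrier in electronic energy at B3LYP-D3/TZVP in the gas phase (above the reactant as the data set optimised it on its own) came out 8.1 kcal/mol too low.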